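`C[C@@H]1[C@H](O)[C@@H:9]1[OH:7]`

The bonds to be made and broken, H9-H7, C9-H9 and O7-H7, are read off the reaction `C[C@@H]1[C@H](O)[C@@H:9]1[OH:7]>>C[C@@H]1[C@H](O)[C:9]1=[O:7].[H][H]`. The class of this step gathers steps that start from one molecule, drawn from two public data sets and recomputed alike, in each of which, as here, a hydrogen-hydrogen bond forms, a carbon-hydrogen bond breaks, a hydrogen-oxygen bond breaks and a carbon-oxygen single bond becomes a double bond. The sorting looks at the changing bonds and at which of them share an atom, at nothing beyond in the molecule; the members hold up to 9 non-hydrogen atoms.

What is the starting molecule? It is a cyclopropane diol, a ring of three carbons. One ring carbon carries a methyl group, and each of the other two carries a hydroxyl group.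

Where do the reacting atoms stand in it? C9 is one of the two hydroxyl-bearing ring carbons. Its four bonds run to the methyl-bearing ring carbon, to the other hydroxyl-bearing ring carbon, to H9 and to O7. O7 is the oxygen of that hydroxyl group and carries H7, so H9 and H7 stand on the two ends of C9-O7.

How do the atoms meet? At the saddle point, the reacting atoms C9, O7, H7 and H9 form a ring of four atoms.

What is new in the products? H9 and H7 now make up `[H][H]`. In `C[C@H]1[C:9](=[O:7])[C@H]1O`, a cyclopropanone, C9-O7 has risen to a double bond, and C9 bears O7 and its two ring neighbours and no hydrogen.

The geometries come from B3LYP-D3(BJ)/def2-SVP; the barriers, electronic energies in the gas phase, count from the minimum at the reactant end of the path. This step's barrier reads 91.9 kcal/mol at B3LYP-D3(BJ)/def2-SVP and 93.9 kcal/mol at ωB97M-V/def2-TZVP, a move by +2.0 kcal/mol. In its class, 106 steps computed alike, the same change comes to +2.6 kcal/mol in the median and to between +1.9 kcal/mol and +5.4 kcal/mol in eight of ten: this step lies inside that span. The class's median move, +2.6 kcal/mol, is smaller than the allowance, so it is the allowance that counts; take the barrier at B3LYP-D3(BJ)/def2-SVP of a next step computed alike and add the median of its class; the barrier at ωB97M-V/def2-TZVP should lie within 2.8 kcal/mol of that: the sum lay that near in eight of ten or more of the steps counted. If nothing is added, this step's barrier at B3LYP-D3(BJ)/def2-SVP is 2.0 kcal/mol off the one at ωB97M-V/def2-TZVP; the class's median added gives a sum of 94.5 kcal/mol, 0.6 kcal/mol away: within the allowance. This step is one of the 106 steps counted.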